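`N#CC[N:2]=[N+:8]=[N-:7].CCC[CH:4]=[CH2:9]`

Two new carbon-nitrogen bonds have to be made here, and C4-C9 drops to a single bond. N2-N8 drops to a single bond too. N8-N7 is drawn double in the azide and in the ring product alike. The starting pair are the azide `N#CC[N:2]=[N+:8]=[N-:7]` and the alkene `CCC[CH:4]=[CH2:9]`. In the azide, N2 carries the methylene with the cyano group, N8 is the central nitrogen with a formal plus charge, and N7 is the unsubstituted terminal nitrogen with a formal minus charge. In the alkene, C4 carries the propyl chain and one hydrogen, and C9 is the plain methylene end. Each end of the azide has to bond to one end of the alkene, and there are two ways to pair them up.

One way joins N2 to C9 and N7 to C4: `N#CC[N:2]=[N+:8]=[N-:7].CCC[CH:4]=[CH2:9]>>CCC[C@@H:4]1[N:7]=[N:8][N:2](CC#N)[CH2:9]1`. This pairing closes the ring `CCC[C@H:4]1[CH2:9][N:2](CC#N)[N:8]=[N:7]1`. Round this ring the atoms run N2, N8, N7, C4, C9, and back to N2, with C9 standing between the two substituted ring atoms. The other way joins N2 to C4 and N7 to C9: `N#CC[N:2]=[N+:8]=[N-:7].CCC[CH:4]=[CH2:9]>>CCC[C@@H:4]1[N:2](CC#N)[N:8]=[N:7][CH2:9]1`. This pairing closes the ring `CCC[C@H:4]1[CH2:9][N:7]=[N:8][N:2]1CC#N`. Here the atoms run N2, N8, N7, C9, C4, and back to N2, and the propyl chain and the cyano-bearing methylene stand on neighbouring ring atoms. C4 is the substituted carbon, N2 the substituted nitrogen and N7 the terminal nitrogen. That gives the two paths their names: substituted carbon at terminal nitrogen, and substituted carbon at substituted nitrogen.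

Anyone who wants just one of these rings has a few plain questions. How far have the new bonds come at each transition state? How high is each barrier? Do the two ends of the azide tell the two ends of the alkene apart?

On each path the reacting atoms form a ring of five atoms at the transition state: N2, N8, N7, C4 and C9. As a measure of the new bonds, by bond order is meant the Wiberg bond order in the IAO basis, at B3LYP-D3(BJ)/def2-SVP. Take the substituted carbon at terminal nitrogen path. N2-C9 stands at 32% of its change in bond order at the transition state of the substituted carbon at terminal nitrogen path, and N7-C4 stands at 34% of its change in bond order. Averaged over the pair, on average the two forming bonds stand at 33% of their change in bond order. Now the other pairing, the substituted carbon at substituted nitrogen path. N2-C4 stands at 30% of its change in bond order at the transition state of the substituted carbon at substituted nitrogen path, and N7-C9 stands at 37% of its change in bond order. For this pair, on average the two forming bonds stand at 34% of their change in bond order.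

With both transition states in view, the energy comes next. Barriers are counted from the separated molecules; unless something else is named they are given in electronic energy, in the gas phase, at ωB97M-V/def2-TZVP//B3LYP-D3(BJ)/def2-SVP. Seen side by side, the barrier in electronic energy above the separated molecules at ωB97M-V/def2-TZVP//B3LYP-D3(BJ)/def2-SVP in the gas phase on the substituted carbon at substituted nitrogen path, 17.6 kcal/mol, and that on the substituted carbon at terminal nitrogen path, 17.6 kcal/mol, are about the same. The barrier in electronic energy above the separated molecules at ωB97M-V/def2-TZVP//B3LYP-D3(BJ)/def2-SVP in the gas phase of the substituted carbon at terminal nitrogen path and that of the substituted carbon at substituted nitrogen path lie 0.0 kcal/mol apart, which counts as about the same. On the choice between the two rings, the substituted carbon at substituted nitrogen path and the substituted carbon at terminal nitrogen path lie too close to name a winner.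

What about the transition states themselves: how far along the way does each one stand? The mean share of their change in bond order that the two forming bonds have made at the transition state of the substituted carbon at substituted nitrogen path, 34%, and that at the transition state of the substituted carbon at terminal nitrogen path, 33%, are about the same, and the transition state is early in both paths. How evenly do the two new bonds come in on each path? In the calculation, the synchronicity at the transition state of the substituted carbon at substituted nitrogen path, 0.90, is smaller than that at the transition state of the substituted carbon at terminal nitrogen path, 0.97. And the finished rings? For the products, the reaction energy in electronic energy between the separate, relaxed molecules of the two sides at ωB97M-V/def2-TZVP//B3LYP-D3(BJ)/def2-SVP in the gas phase on the substituted carbon at substituted nitrogen path, -35.3 kcal/mol, and that on the substituted carbon at terminal nitrogen path, -35.2 kcal/mol, are about the same. One last look goes to the barriers from the calculation that shaped the geometries, where the barrier in electronic energy above the separated molecules at B3LYP-D3(BJ)/def2-SVP in the gas phase on the substituted carbon at substituted nitrogen path, 11.3 kcal/mol, and that on the substituted carbon at terminal nitrogen path, 11.7 kcal/mol, are about the same.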